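`c1ccc([C:9]2=[CH:1][C@H:10]3[CH:2]=[CH:3][C@@H:6]2[CH2:8][CH2:4]3)nc1`

Notes to self: one saddle point, several correct barriers, and what each of them depends on. Start with the drawing. The pyridyl group sits on C9, which is double-bonded to C1 and joined to the bridgehead C6. The other bridgehead, C10, is bonded to C1, to C2 and to C4. C2 and C3 carry the second double bond of the skeleton, and C3 closes back onto C6. C8 and C4 are two methylene carbons, linking C6 to C10 as a saturated bridge. The whole step, as drawn: `c1ccc([C:9]2=[CH:1][C@H:10]3[CH:2]=[CH:3][C@@H:6]2[CH2:8][CH2:4]3)nc1>>c1ccc(-[c:9]2[cH:6][cH:3][cH:2][cH:10][cH:1]2)nc1.[CH2:8]=[CH2:4]`. The step drawn here, read from left to right, is a retro-Diels-Alder loss of an alkene from a bicyclooctadiene to an arene. Reading the drawing, C6-C8 and C10-C4 break, and C4-C8 rises to a double bond. The product side shows a benzene ring still carrying the pyridyl group, plus ethylene.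

What could one say from the structures alone? The forecaster reasoned that the new aromatic ring would be the driving force. The forecaster expected the pyridyl group on C9 to stabilise the developing ring a little. The forecaster thought that a diene fragment turning aromatic should bring the barrier under those of fragmentations giving nonaromatic dienes. It reasoned that much sigma-bond character would remain at the transition state and would keep the barrier from being small. The forecaster judged that the aromatic gain would be offset by the net loss of two sigma bonds. It expected a reaction energy that would be negative on balance.

Now the convention for these notes: unless something else is named, barriers are counted from the reactant at its lowest located minimum and given in electronic energy, in the gas phase, at ωB97M-V/def2-TZVP//B3LYP-D3(BJ)/def2-SVP. On that count the saddle point carries a barrier that comes to 35.0 kcal/mol in electronic energy above the reactant at its lowest located minimum at ωB97M-V/def2-TZVP//B3LYP-D3(BJ)/def2-SVP in the gas phase. The blind forecast of 37.0 kcal/mol for the barrier in electronic energy above the reactant at its lowest located minimum at ωB97M-V/def2-TZVP//B3LYP-D3(BJ)/def2-SVP in the gas phase came out 2.0 kcal/mol too high, which counts as a hit.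

The geometries stay fixed from here on, and only the method for the energy changes. With the saddle point and the minima on both sides kept as optimised at B3LYP-D3(BJ)/def2-SVP, the barrier in electronic energy above the reactant at its lowest located minimum in the gas phase comes to 29.0 kcal/mol at B3LYP-D3(BJ)/def2-SVP, 30.1 kcal/mol at B3LYP/6-31G(d), 34.3 kcal/mol at M06-2X/6-31G(d), 35.5 kcal/mol at ωB97X-D/6-311+G(d,p) and 35.0 kcal/mol at ωB97M-V/def2-TZVP. Now the shifts, one at a time. To begin with, in electronic energy in the gas phase, the change from B3LYP-D3(BJ)/def2-SVP to B3LYP/6-31G(d)//B3LYP-D3(BJ)/def2-SVP raises the barrier, counted from the reactant at its lowest located minimum, by 1.1 kcal/mol. Likewise, in electronic energy in the gas phase, the change from B3LYP-D3(BJ)/def2-SVP to M06-2X/6-31G(d)//B3LYP-D3(BJ)/def2-SVP raises the barrier, counted from the reactant at its lowest located minimum, by 5.3 kcal/mol. And the third of these: in electronic energy in the gas phase, the change from B3LYP-D3(BJ)/def2-SVP to ωB97X-D/6-311+G(d,p)//B3LYP-D3(BJ)/def2-SVP raises the barrier, counted from the reactant at its lowest located minimum, by 6.5 kcal/mol.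

Where does the step lead? The calculation finds a reaction energy that comes to -6.0 kcal/mol in electronic energy between the minima at the two ends of the path at B3LYP-D3(BJ)/def2-SVP in the gas phase. Next comes a reaction energy that comes to -1.4 kcal/mol in electronic energy between the minima at the two ends of the path at ωB97M-V/def2-TZVP//B3LYP-D3(BJ)/def2-SVP in the gas phase. The products stand at a reaction energy that comes to 2.5 kcal/mol in electronic energy between the separate, relaxed molecules of the two sides at ωB97M-V/def2-TZVP//B3LYP-D3(BJ)/def2-SVP in the gas phase. The blind forecast of -9.0 kcal/mol for the reaction energy in electronic energy between the separate, relaxed molecules of the two sides at ωB97M-V/def2-TZVP//B3LYP-D3(BJ)/def2-SVP in the gas phase came out 11.5 kcal/mol too low.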